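A: Start with the anion, `O=[N+]([O-])c1cccc([C:7](=O)[O:8][N-:9][C:3](=O)[CH3:4])c1`. N9 carries the negative charge. It has two neighbours: the carbonyl carbon C3, which bears the methyl carbon C4, and O8, the oxygen that ties it to the carbonyl carbon C7. C7 stands on a benzene ring with a nitro group in the meta position.

B: And the other side of the arrow?

A: As drawn, the step is `O=[N+]([O-])c1cccc([C:7](=O)[O:8][N-:9][C:3](=O)[CH3:4])c1>>O=[C:3]=[N:9][CH3:4].O=[N+]([O-])c1cccc([C:7](=O)[O-:8])c1`.

B: What class is that?

A: As drawn, from left to right, this step is a Lossen rearrangement of an O-acyl hydroxamate anion to an isocyanate and a carboxylate ion.

B: Which bonds does that ask for?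

A: C4-N9 forms, while C4-C3 and N9-O8 break. C3-N9 rises to a double bond, and O8 leaves with C7 in the carboxylate ion.

B: What would one expect from these structures alone?

A: The forecaster reasoned that the charge on N9 should weaken N9-O8. It expected the nitro-bearing carboxylate to take up the charge readily. It reasoned that the methyl group must move as a saturated carbon bridging C3 and N9, and that this would be the part that costs energy.

B: One saddle point, then?

A: The forecaster pictured a single transition state. It expected the good leaving group and the surrounding continuum to lower the climb.

B: And the energy balance?

A: The forecaster reasoned that the step should run clearly downhill. It argued that a weak nitrogen-oxygen single bond and a carbon-carbon bond would be traded for the strong cumulated bonds of the isocyanate. It expected a delocalized nitrobenzoate anion to be released and well solvated.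

B: Then the numbers. What do they count from?

A: Unless something else is named, an energy here is an electronic energy at ωB97M-V/def2-TZVP on geometries from B3LYP-D3(BJ)/ma-def2-SVP (with p functions on hydrogen) in a conductor-like polarizable continuum model of water, and a barrier is counted from the reactant at its lowest located minimum; the geometries were optimised in that medium too.

B: How high is the saddle point?

A: The calculation finds a 27.7 kcal/mol barrier in electronic energy above the reactant at its lowest located minimum at ωB97M-V/def2-TZVP//B3LYP-D3(BJ)/ma-def2-SVP (with p functions on hydrogen) in a conductor-like polarizable continuum model of water. The blind forecast of 22.0 kcal/mol for the barrier in electronic energy above the reactant at its lowest located minimum at ωB97M-V/def2-TZVP//B3LYP-D3(BJ)/ma-def2-SVP (with p functions on hydrogen) in a conductor-like polarizable continuum model of water came out 5.7 kcal/mol too low.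

B: What does the first correction give?

A: It gives a 24.9 kcal/mol barrier in electronic energy with zero-point energy above the reactant at its lowest located minimum at ωB97M-V/def2-TZVP//B3LYP-D3(BJ)/ma-def2-SVP (with p functions on hydrogen) in a conductor-like polarizable continuum model of water.

B: And the enthalpy?

A: The enthalpy of activation is the difference in enthalpy between the transition state and the reactant, with zero-point and thermal motion included. Here the climb comes out as a 25.5 kcal/mol barrier in enthalpy above the reactant at its lowest located minimum at ωB97M-V/def2-TZVP//B3LYP-D3(BJ)/ma-def2-SVP (with p functions on hydrogen) in a conductor-like polarizable continuum model of water.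

B: And the next one?

A: With harmonic modes we get a 24.1 kcal/mol barrier in free energy (harmonic, 1 atm) above the reactant at its lowest located minimum at ωB97M-V/def2-TZVP//B3LYP-D3(BJ)/ma-def2-SVP (with p functions on hydrogen) in a conductor-like polarizable continuum model of water. Treating the low modes after Grimme yields a 24.3 kcal/mol barrier in free energy (low modes after Grimme, 1 atm) above the reactant at its lowest located minimum at ωB97M-V/def2-TZVP//B3LYP-D3(BJ)/ma-def2-SVP (with p functions on hydrogen) in a conductor-like polarizable continuum model of water.

B: And the standard state?

A: Harmonic modes at the other standard state give a 24.1 kcal/mol barrier in free energy (harmonic, 1 M) above the reactant at its lowest located minimum at ωB97M-V/def2-TZVP//B3LYP-D3(BJ)/ma-def2-SVP (with p functions on hydrogen) in a conductor-like polarizable continuum model of water. Low modes after Grimme there give a 24.3 kcal/mol barrier in free energy (low modes after Grimme, 1 M) above the reactant at its lowest located minimum at ωB97M-V/def2-TZVP//B3LYP-D3(BJ)/ma-def2-SVP (with p functions on hydrogen) in a conductor-like polarizable continuum model of water.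

B: All of these start from the reactant at its lowest located minimum. Where else can the count start?

A: The minimum at the reactant end of the path is a starting point of its own. From it the calculation counts a 27.7 kcal/mol barrier in electronic energy above the minimum at the reactant end of the path at ωB97M-V/def2-TZVP//B3LYP-D3(BJ)/ma-def2-SVP (with p functions on hydrogen) in a conductor-like polarizable continuum model of water.

B: Where does the step lead?

A: The path ends on a reaction energy in electronic energy between the minima at the two ends of the path at ωB97M-V/def2-TZVP//B3LYP-D3(BJ)/ma-def2-SVP (with p functions on hydrogen) in a conductor-like polarizable continuum model of water that comes to -33.2 kcal/mol. Beside it stands a reaction energy in electronic energy between the minima at the two ends of the path at B3LYP-D3(BJ)/ma-def2-SVP (with p functions on hydrogen) in a conductor-like polarizable continuum model of water that comes to -37.7 kcal/mol. The separate molecules give a reaction energy in electronic energy between the separate, relaxed molecules of the two sides at ωB97M-V/def2-TZVP//B3LYP-D3(BJ)/ma-def2-SVP (with p functions on hydrogen) in a conductor-like polarizable continuum model of water that comes to -28.3 kcal/mol. The blind forecast of -25.0 kcal/mol for the reaction energy in electronic energy between the separate, relaxed molecules of the two sides at ωB97M-V/def2-TZVP//B3LYP-D3(BJ)/ma-def2-SVP (with p functions on hydrogen) in a conductor-like polarizable continuum model of water came out 3.3 kcal/mol too high.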